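Bonds to make and break, reading `C[N:3]=[C:1]=Nc1cccc(C(F)(F)F)c1.C[C:6](=[O:4])[OH:2]>>C[NH:3]/[C:1](=N/c1cccc(C(F)(F)F)c1)[O:4][C:6](C)=[O:2]`: N3-H2 and C1-O4 are new on the right, and O2-H2 is gone. The step drawn here, read from left to right, is an addition of a carboxylic acid to a carbodiimide over a ring of six, giving the O-acylisourea.

Left side, two molecules, both neutral as drawn. The carbodiimide `C[N:3]=[C:1]=Nc1cccc(C(F)(F)F)c1` has its central carbon C1 in a double bond to N3, and C1 carries no hydrogen. N3 carries a methyl group. The other nitrogen on C1 carries a phenyl ring, with a trifluoromethyl group meta to that nitrogen. The acid `C[C:6](=[O:4])[OH:2]` is acetic acid, with a methyl group on C6. Its two oxygens start out different: O4 is the carbonyl oxygen, and O2 is the hydroxyl oxygen that holds H2.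

Right side, one neutral molecule, `C[NH:3]/[C:1](=N/c1cccc(C(F)(F)F)c1)[O:4][C:6](C)=[O:2]`, which holds every atom of both partners. The oxygen that bonds to C1 is the carbonyl oxygen O4, and the hydroxyl oxygen O2 is the one that gives up its hydrogen. H2 ends up on the methyl-bearing nitrogen N3, which makes that nitrogen a secondary amine nitrogen. N3-C1 drops to a single bond. In the acid part, O4-C6 drops to a single bond and C6-O2 rises to a double bond. O4 bridges C1 and C6 on this side, and O2 is a carbonyl oxygen with no hydrogen.

The class is one in which two molecules become one; the geometries, the harmonic frequencies and the energies all come from one level, B3LYP-D3(BJ)/def2-SVP in the gas phase; the two reaction energies told here are taken between the separate, relaxed molecules of the two sides, as the product side's energy less the reactant side's. This step's reaction energy is -22.8 kcal/mol in electronic energy and -20.1 kcal/mol with zero-point energy: a correction of +2.7 kcal/mol. The correction is a change in zero-point energy, the energy that every vibration keeps even at absolute zero: two molecules end as one, so free motion has turned into further vibrations, and the product side holds more zero-point energy. Class aside, over 30,156 computed steps in which two molecules become one, none larger than 28 non-hydrogen atoms, the median correction is +4.5 kcal/mol, four in five from +3.4 kcal/mol to +5.6 kcal/mol; so the rule by the count of molecules reads, for a step of no known class: its electronic reaction energy plus 4.5 kcal/mol, with 1.1 kcal/mol as the margin. That count is mostly of cycloadditions, though, and a whole class of any kind can lie outside its margin. The 71 steps counted for this class have their median correction at +2.7 kcal/mol, and four in five of the corrections lie between +2.5 kcal/mol and +3.0 kcal/mol; the step told here stands inside that range. The reaction energy with zero-point energy of a further step of this class is estimated as its electronic reaction energy plus 2.7 kcal/mol, the margin being 0.3 kcal/mol, and at least four in five of the counted corrections lie that near the median; the two margins come from how far the corrections scatter; the error of the level itself is in neither. For this step the count of molecules alone leads to -18.3 kcal/mol, the calculation to -20.1 kcal/mol: a gap of 1.8 kcal/mol, outside the count's margin of 1.1 kcal/mol. With the class's median, -22.8 kcal/mol plus 2.7 kcal/mol, the estimate for this step, -20.1 kcal/mol, meets the computed value to the tenth; here the class's rule comes nearer.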